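On seeing `c1cc(C/[C:4](=[O+:7]/[O-:2])[CH2:6]c2ccoc2)co1>>c1cc(C/[C:4]([O:7][OH:2])=[CH:6]/c2ccoc2)co1`, the first thought would be that the negatively charged end oxygen O2 should pull H6 off C6. The step drawn here, read from left to right, is a 1,4-shift of a hydrogen from the syn alkyl group of a carbonyl oxide to its end oxygen.

What can be read off the drawing before anything is reckoned? In the reactant, C4 bears O7 and O7 bears O2, with a formal plus on O7 and a formal minus on O2. C6 is a methylene carbon set between C4 and a furan ring, and a second furylmethyl group stands on C4. In the product the former H6 sits on O2, C6-C4 rises to a double bond and C4-O7 drops to a single bond.

What would somebody with only these structures make of the height of the climb? The forecaster reasoned that the furan ring on C6 would weaken the bond to H6, and that the new double bond would be conjugated with that ring. Both effects should make the barrier smaller than for an unactivated alkyl carbonyl oxide. The forecaster thought the other furylmethyl group on C4 would add conformational freedom. The lowest reactant minimum might then be an unreactive conformer, and that should add a small increment to the free-energy barrier. The forecaster guessed one definite figure for the height on those grounds.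

And what of the geometry at the top? The forecaster reasoned that H6 would travel between two atoms of comparable affinity along a bent path. That should make the two distances to H6 rather symmetric. The forecaster guessed a distance for H6-C6 and another for H6-O2, with the hydrogen near the midpoint. The forecaster concluded that the transition state would be central.

What must be fixed before any height means anything? Unless something else is named, an energy here is a free energy (low modes after Grimme, 1 M) at M06-2X/def2-TZVP on geometries from B3LYP-D3(BJ)/def2-SVP in the gas phase, and a barrier is counted from the reactant at its lowest located minimum.

How much does the height move from one functional or basis set to the next? With the saddle point and the minima on both sides kept as optimised at B3LYP-D3(BJ)/def2-SVP, the barrier in free energy (low modes after Grimme, 1 M) above the reactant at its lowest located minimum in the gas phase comes to 16.7 kcal/mol at B3LYP-D3(BJ)/def2-SVP, 18.1 kcal/mol at B3LYP-D3(BJ)/def2-TZVP, 18.9 kcal/mol at M06-2X/6-311+G(d,p), 16.9 kcal/mol at ωB97M-V/def2-TZVP and 17.9 kcal/mol at M06-2X/def2-TZVP. The blind forecast of 15.0 kcal/mol for the barrier in free energy (low modes after Grimme, 1 M) above the reactant at its lowest located minimum at M06-2X/def2-TZVP//B3LYP-D3(BJ)/def2-SVP in the gas phase lies 2.9 kcal/mol under the calculated value.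

A figure for the isolated molecule leaves the surrounding medium open. Going from the gas phase to a conductor-like polarizable continuum model of toluene at B3LYP-D3(BJ)/def2-SVP, in electronic energy, raises the barrier, counted from the reactant at its lowest located minimum, by 1.3 kcal/mol. Going from the gas phase to a conductor-like polarizable continuum model of acetonitrile at B3LYP-D3(BJ)/def2-SVP, in electronic energy, raises the barrier, counted from the reactant at its lowest located minimum, by 2.5 kcal/mol. Going from the gas phase to the SMD (solvation model based on density) continuum model of acetonitrile at B3LYP-D3(BJ)/def2-SVP, in electronic energy, raises the barrier, counted from the reactant at its lowest located minimum, by 2.3 kcal/mol.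

And what lies beyond the top? The step as a whole comes out with a reaction energy of -22.3 kcal/mol in free energy (low modes after Grimme, 1 M) between the separate, relaxed molecules of the two sides at M06-2X/def2-TZVP//B3LYP-D3(BJ)/def2-SVP in the gas phase.

Now the distances, one side of the hydrogen at a time. The carbon side shows an H6-C6 distance of 1.10 Å at the reactant end of the path and an H6-C6 distance of 1.36 Å at the transition state. The forecast of 1.28 Å for H6-C6 is 0.08 Å shorter than the calculated value and counts as a hit. The oxygen side shows an H6-O2 distance of 1.34 Å and an H6-O2 distance of 0.97 Å at the product end of the path. The blind forecast of 1.32 Å for H6-O2 at the transition state is 0.02 Å shorter than the calculated value and counts as a hit.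

A distance alone gives no measure of bonding, and the next questions need one. Bond orders are Wiberg bond orders in the IAO basis and charges are IAO charges, at B3LYP-D3(BJ)/def2-SVP.

What bonding remains around the moving hydrogen at the saddle point? The calculation has H6-C6 with a bond order of 0.47 at the transition state and H6-O2 with a bond order of 0.39. Between the heavy atoms, the same structure carries C6-C4 with a bond order of 1.26 and C4-O7 with a bond order of 1.35.

Where does the charge sit along the way? The migrating hydrogen has H6 with a charge of 0.18 e at the reactant end of the path and H6 with a charge of 0.25 e at the transition state. Next come O2 with a charge of -0.48 e at the reactant end of the path and O2 with a charge of -0.39 e at the transition state. Then come C6 with a charge of -0.28 e at the reactant end of the path and C6 with a charge of -0.35 e at the transition state.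

One question remains: how far along is the saddle point? H6-C6 stands at 48% of its change in bond order, and H6-O2 stands at 44% of its change in bond order. The two forming and breaking bonds have made 46% of their change in bond order on average, with a synchronicity of 0.96 at the transition state. H6-C6 and H6-O2 are about equally far along at the transition state. The path runs in one stage. The blind forecast that the transition state would be central holds: the saddle point is central.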